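Start with what the forecaster could see, and what it could not. It had the structures, the bonds that change, the level, the medium and the questions put to it. It had no number from the calculation: no energy, no length, no bond order. Nothing on the page tells you how long a stretched bond gets or how high a barrier stands. You get the same view now. The reaction as drawn runs `CCC(=O)[N:7]=[S@@:4](C)[CH2:2][CH:3]=[C:8](C)C>>CCC(=O)[N:7]([S:4]C)[C:8](C)(C)[CH:3]=[CH2:2]`.

As drawn, from left to right, this step is a [2,3] rearrangement of an allyl sulfilimine to an N-allyl sulfenamide.

What can you read off the drawing? On the left, N7 carries the acyl group and is double-bonded to S4. S4 also carries a methyl group and the allyl chain, which runs from C2 through C3 to C8. C8 bears two methyl groups. Now read the right-hand side the same way. N7 holds S4, the acyl group and C8, and S4 keeps its methyl group. C2-S4 breaks and C8-N7 forms. C3-C2 rises to a double bond, and C8-C3 and S4-N7 each drop to a single bond.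

What would you say about the barrier from this alone? The forecaster reasoned that the carbon-sulfur bond was weak and long, and it thought that such a bond would ease the step. The forecaster expected the acyl group to draw the nitrogen lone pair into the carbonyl. That should make N7 a poorer attacker at C8 and should raise the barrier somewhat. And the geometry? The two methyl groups should make C8 a tertiary end that is awkward to reach. The forecaster reasoned that C8-N7 would therefore stay long at the transition state. The forecaster expected C2-S4 to be stretched there past a normal single bond. The forecaster concluded that a transition state with so long a new bond would be early.

Now the calculation. It locates a transition state with a single imaginary frequency of 151i cm-1. How high does it stand? Energies are given in electronic energy at ωB97M-V/def2-TZVP//B3LYP-D3(BJ)/def2-SVP in the gas phase and a barrier is counted from the reactant at its lowest located minimum, unless something else is named. For this step the calculation gives a barrier of 25.9 kcal/mol in electronic energy above the reactant at its lowest located minimum at ωB97M-V/def2-TZVP//B3LYP-D3(BJ)/def2-SVP in the gas phase. The blind forecast of 22.0 kcal/mol for the barrier in electronic energy above the reactant at its lowest located minimum at ωB97M-V/def2-TZVP//B3LYP-D3(BJ)/def2-SVP in the gas phase proved 3.9 kcal/mol too low. Across the whole step comes a reaction energy of -11.5 kcal/mol in electronic energy between the reactant and the product, each at its lowest located minimum at ωB97M-V/def2-TZVP//B3LYP-D3(BJ)/def2-SVP in the gas phase.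

Turn to the bond that breaks. The optimised structures have C2-S4 measuring 1.90 Å at the reactant end of the path and C2-S4 measuring 2.39 Å at the transition state. The forecast of 2.35 Å for C2-S4 proved 0.04 Å too short, which counts as a hit. What about the new bond? On this path you find C8-N7 measuring 1.51 Å at the product end of the path and C8-N7 measuring 2.48 Å at the transition state. The forecast of 2.25 Å for C8-N7 proved 0.23 Å too short. And what moves as the molecule crosses the barrier? C8-N7 makes up 43% of the stretching of the two forming and breaking bonds in the imaginary mode, and C2-S4 makes up 57% of the stretching of the two forming and breaking bonds in the imaginary mode.

Next come bond orders and charges. By bond order is meant the Wiberg bond order in the IAO basis, by charge the IAO charge, at B3LYP-D3(BJ)/def2-SVP. Look at the atoms of the two bonds in turn. S4 has 0.83 e on S4 at the reactant end of the path and 0.54 e on S4 at the transition state. N7 has -0.70 e on N7 at the reactant end of the path and -0.60 e on N7 at the transition state. C2 has -0.34 e on C2 at the reactant end of the path and -0.26 e on C2 at the transition state. C8 has 0.09 e on C8 at the reactant end of the path and 0.14 e on C8 at the transition state.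

For the two bonds themselves you read a C8-N7 bond order of 0.17 and a C2-S4 bond order of 0.40. Along the allyl chain stand a C3-C2 bond order of 1.41 and a C8-C3 bond order of 1.49. How far has each bond come? C8-N7 has made 17% of its change in bond order, and C2-S4 has made 51% of its change in bond order. At the transition state, C2-S4 is further along than C8-N7. The two forming and breaking bonds have made 34% of their change in bond order on average at the transition state. The step has a synchronicity of 0.51 at the transition state.

Where on the path does that put the transition state? The blind forecast that the transition state would be early holds: the saddle point is early.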